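The bonds at stake in `C[N:4](N)[CH2:7][CH:3](N)[C:2]#N>>N[CH:3]=[CH2:7].C[N:4](N)[C:2]#N` can be read off the labels: N4-C2 forms, C3-C2 breaks and C7-N4 breaks. C3 and C7 stay bonded to each other, and C3-C7 rises to a double bond. C2 is the carbon of the cyano group and is bonded to C3 in the reactant, and C3 also carries an amino group. N4 carries a methyl group, an amino group and the methylene carbon C7. So the cyano group passes from C3 to N4, and the two carbons between them leave as an alkene that bears the amino group of C3. One molecule goes in and two come out, and neither side carries a formal charge.

The saddle point and the minima on both sides were optimised at B3LYP-D3(BJ)/def2-SVP in the gas phase, and at that saddle point the reacting atoms N4, C2, C3 and C7 form a ring of four atoms. Every other level named here is a single point on those structures. How high is the barrier at the level of the geometry? What do the other levels give for this one saddle point, and what do they give for the energy between the two ends of the path?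

What follows is electronic energy at B3LYP-D3(BJ)/def2-SVP in the gas phase wherever nothing else is named, with each barrier counted from the minimum at the reactant end of the path. For the level of the geometry, the calculation finds a barrier of 71.3 kcal/mol in electronic energy above the minimum at the reactant end of the path at B3LYP-D3(BJ)/def2-SVP in the gas phase. The first single point yields a barrier of 72.2 kcal/mol in electronic energy above the minimum at the reactant end of the path at B3LYP/def2-SVP//B3LYP-D3(BJ)/def2-SVP in the gas phase. A second single point on the same structures returns a barrier of 80.0 kcal/mol in electronic energy above the minimum at the reactant end of the path at M06-2X/def2-TZVP//B3LYP-D3(BJ)/def2-SVP in the gas phase. The third stands at a barrier of 79.6 kcal/mol in electronic energy above the minimum at the reactant end of the path at ωB97M-V/def2-TZVP//B3LYP-D3(BJ)/def2-SVP in the gas phase.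

Now the energy of the whole step. The level of the geometry gives a reaction energy in electronic energy between the minima at the two ends of the path at B3LYP-D3(BJ)/def2-SVP in the gas phase that comes to 9.5 kcal/mol. The first single point comes with a reaction energy in electronic energy between the minima at the two ends of the path at B3LYP/def2-SVP//B3LYP-D3(BJ)/def2-SVP in the gas phase that comes to 7.7 kcal/mol. The second provides a reaction energy in electronic energy between the minima at the two ends of the path at M06-2X/def2-TZVP//B3LYP-D3(BJ)/def2-SVP in the gas phase that comes to 14.0 kcal/mol. The third ends with a reaction energy in electronic energy between the minima at the two ends of the path at ωB97M-V/def2-TZVP//B3LYP-D3(BJ)/def2-SVP in the gas phase that comes to 14.3 kcal/mol.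

How far do the barriers lie from the value at the level of the geometry? Two of the levels differ by a dispersion term alone. At B3LYP-D3(BJ)/def2-SVP, in electronic energy, the D3(BJ) dispersion term moves the barrier, counted from the minimum at the reactant end of the path, by 0.8 kcal/mol, which counts as about the same. The two remaining levels share a basis set, and each is set against the level of the geometry. Set against B3LYP-D3(BJ)/def2-SVP, M06-2X/def2-TZVP//B3LYP-D3(BJ)/def2-SVP raises the barrier, counted from the minimum at the reactant end of the path, by 8.6 kcal/mol, both in electronic energy in the gas phase. The second of the two comes next: set against B3LYP-D3(BJ)/def2-SVP, ωB97M-V/def2-TZVP//B3LYP-D3(BJ)/def2-SVP raises the barrier, counted from the minimum at the reactant end of the path, by 8.2 kcal/mol, both in electronic energy in the gas phase.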